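Reaction as drawn, for later me: `C[Si](C)(C)c1cc[c:2](-[c:4]2[n:8][o:5][c:6](=O)[o:9]2)cn1>>C[Si](C)(C)c1cc[c:2]([N:8]=[C:4]=[O:9])cn1.O=[C:6]=[O:5]`. The reactant is a pyridine joined through a single carbon-carbon bond to a second ring, and that second ring has five atoms: two carbons, two oxygens and one nitrogen. On the pyridine side, C2 is the ring carbon carrying this link. Its two ring neighbours each carry a hydrogen, and one of them is bonded to the ring nitrogen. A trimethylsilyl group sits on the ring carbon opposite C2, and that carbon is bonded to the ring nitrogen as well. On the other side of the link stands C4, with a double bond to N8 and a single bond to O9. N8 is bonded onward to O5. C6 sits between O5 and O9 and carries an unlabelled carbonyl oxygen.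

Now the changes. C2-C4 breaks and C2-N8 forms, moving C2 from a carbon neighbour to a nitrogen one. N8-O5 breaks and C6-O9 breaks, which opens the ring. C4-O9 rises to a double bond, and O5-C6 rises to a double bond. The pyridine now bears a nitrogen-linked chain at C2, with C4 in the middle, doubly bonded on each side. C6 leaves with its two oxygens as carbon dioxide.

A card (the numbers of one class's reactions, counted together) of this reaction's class rests on 50 reactions that we have computed ourselves; each is, as drawn, a loss of carbon dioxide from a dioxazolone to an isocyanate (the Lossen type); these reactions all start from a 1,4,2-dioxazol-5-one whose position 3 bears a pyridin-3-yl ring with a group at its own position 6. Measured from the minimum at the reactant end of the path, every barrier here is an electronic energy at ωB97M-V/def2-TZVP//B3LYP-D3(BJ)/def2-SVP in the gas phase. The card's barriers: median 44.5 kcal/mol; eight in ten from 44.1 kcal/mol to 45.0 kcal/mol. The card's test on itself: each member is left out in turn and given the median of the others; the mean absolute error is 0.3 kcal/mol, and 100% of the estimates lie within two kcal/mol. Made without this reaction, the estimate is 44.5 kcal/mol. This reaction's barrier from the calculation itself is 44.9 kcal/mol. Against the card's middle eight tenths this barrier lies at the span's upper edge, within 0.1 kcal/mol of that end. The estimate missed by 0.4 kcal/mol, too low; that is larger than the card's mean error of 0.3 kcal/mol. At the saddle point, the card has C2-N8 between 2.13 Å and 2.16 Å in eight of ten reactions and estimates 2.15 Å; calculated: 2.15 Å; the card has C2-C4 between 1.52 Å and 1.53 Å in eight of ten reactions and estimates 1.52 Å; calculated: 1.53 Å; the card has N8-O5 between 1.91 Å and 1.95 Å in eight of ten reactions and estimates 1.93 Å; calculated: 1.93 Å; the card has C6-O9 between 2.06 Å and 2.20 Å in eight of ten reactions and estimates 2.13 Å; calculated: 2.14 Å.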